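Notes to self, starting from the drawing, with the reacting atoms and what hangs on them: `N#Cc1ccc([C:6]#[N+:3][CH2-:7])cc1.Fc1cc(F)cc([C:1]#[N:8])c1>>N#Cc1ccc([C:6]2=[N:3][CH2:7][N:8]=[C:1]2c2cc(F)cc(F)c2)cc1`.

As drawn, from left to right, this step is a 1,3-dipolar cycloaddition of a nitrile ylide to a cyano group.

On the ylide, C6 bears a phenyl ring with a cyano group para to the point of attachment, and C6 is triple-bonded to N3. N3 carries the formal plus charge. C7, the methylene end, is bonded to N3 and carries the formal minus charge; its only other substituents are two hydrogens. On the other molecule, C1 is the carbon of a cyano group, and the phenyl ring on C1 has fluorines at both meta positions. N8 is the terminal nitrogen of that cyano group, bonded to C1 alone.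

Two bonds form: C6-C1 joins the two carbons that bear the aryl rings, and C7-N8 joins the methylene carbon to the cyano nitrogen. C1-N8 is drawn triple in the reactant and double in the product. The triple bond at C6 is also drawn double in the product. The formal charges on N3 and C7 are gone in the product.

The new ring has five members, in the order C6, N3, C7, N8, C1, and holds two carbon-nitrogen double bonds. C7 stands as a methylene between the ring nitrogens, and the two aryl-bearing ring carbons are neighbours.

All barriers rest on electronic energies from B3LYP-D3(BJ)/def2-SVP; every structure stays as optimised in the gas phase; a solvent model changes the energy alone; every barrier is taken from the separated molecules.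

The barrier of this step is 3.1 kcal/mol in the gas phase, 4.6 kcal/mol in a conductor-like polarizable continuum model of acetonitrile: a change of +1.5 kcal/mol.

In the class as counted, 34 steps, the shift of the barrier has +2.0 kcal/mol as its median and +0.4 kcal/mol to +3.8 kcal/mol as the span of eight in ten; this step is not one of the counted; it lies within that span.

Where a further step of this class comes in, add 2.0 kcal/mol to the value in the gas phase, and the result estimates that step's barrier in the conductor-like model of acetonitrile; the margin on that is 1.8 kcal/mol, the span's greatest distance from the median; the margin speaks of the shift alone and leaves open whether the continuum model is right; with 1.8 kcal/mol of margin on 2.0 kcal/mol, eight cases of ten share the sign of the shift, while its size runs from +0.4 kcal/mol to +3.8 kcal/mol: which way is settled, how far is not.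

On the present step 3.1 kcal/mol plus 2.0 kcal/mol comes out at 5.1 kcal/mol, beside 4.6 kcal/mol computed in the conductor-like model of acetonitrile, and that leaves 0.5 kcal/mol, inside the margin; the barrier in the gas phase, left as it is, lies 1.5 kcal/mol from the value computed in the conductor-like model of acetonitrile.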